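The question: how high is the barrier of the step drawn below, how long is its breaking bond at the transition state, and where on the path does that transition state stand?

The forecaster could see the reaction `C[C:3]1(C)[CH:6]=[CH:4][C:7](c2ccc(Cl)cc2)=[CH:5][S:1]1>>C[C:3](C)=[CH:6]/[CH:4]=[C:7](/c1ccc(Cl)cc1)[CH:5]=[S:1]`. It could also see the bonds that change, the level, the medium and what was asked, and it could see no number from the calculation. The step drawn here, read from left to right, is a six-electron ring opening of a 2H-thiopyran, in which the bond from sulfur to the saturated ring carbon breaks, to an open-chain thiocarbonyl compound with a cis middle double bond.

The reactant is a six-membered ring that holds one sulfur atom. S1 is bonded to C3 and C5, C3 carries the two methyl groups, and C7 carries the chloroaryl group. S1-C3 is the one bond drawn as breaking. In the drawn product S1-C5, C3-C6 and C4-C7 are double bonds, whereas C6-C4 and C7-C5 are single bonds.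

The forecaster reasoned that sulfur was the decisive element. A thioaldehyde was expected to be a weak and poorly stabilised pi system beside the cyclic thioether, so the open chain should lie well above the ring. The two methyl groups on C3 should favour stretching of S1-C3, because that carbon would carry radical-like or cationic character at the transition state. The chloroaryl group was thought to be remote from the breaking bond, and it should ease the climb only mildly. The forecaster concluded that the transition state would be late and would look like the open form. S1-C3 should then be stretched well past the midpoint toward complete separation. The forecaster guessed a value for the barrier from this reasoning, and it guessed a value for the S1-C3 distance at the transition state.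

Now the energies, for which energies are given in electronic energy at ωB97M-V/def2-TZVP//B3LYP-D3(BJ)/def2-SVP in the gas phase and a barrier is counted from the reactant at its lowest located minimum, unless something else is named. The climb from the ring comes out as a barrier that comes to 32.0 kcal/mol in electronic energy above the reactant at its lowest located minimum at ωB97M-V/def2-TZVP//B3LYP-D3(BJ)/def2-SVP in the gas phase. The blind forecast of 30.0 kcal/mol for the barrier in electronic energy above the reactant at its lowest located minimum at ωB97M-V/def2-TZVP//B3LYP-D3(BJ)/def2-SVP in the gas phase turned out 2.0 kcal/mol too low, which counts as a hit. The step as a whole carries a reaction energy that comes to 19.5 kcal/mol in electronic energy between the reactant and the product, each at its lowest located minimum at ωB97M-V/def2-TZVP//B3LYP-D3(BJ)/def2-SVP in the gas phase.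

The geometry of the breaking bond comes next. The optimised ring has S1-C3 measuring 1.86 Å at the reactant end of the path, and the saddle point has S1-C3 measuring 2.68 Å at the transition state. The forecast of 2.45 Å for S1-C3 turned out 0.23 Å too short.

That leaves the position on the path, and for this question charges are IAO charges and bond orders are Wiberg bond orders in the IAO basis, at B3LYP-D3(BJ)/def2-SVP. The breaking bond stands at a bond order of 0.25 for S1-C3 at the transition state, and S1-C3 has made 77% of its change in bond order. The three bonds drawn double in the open chain show a bond order of 1.58 for S1-C5, a bond order of 1.47 for C3-C6 and a bond order of 1.39 for C4-C7. The two bonds drawn double in the ring show a bond order of 1.37 for C6-C4 and a bond order of 1.31 for C7-C5. Along the path the bonds change in one stage. The blind forecast that the transition state would be late holds: this is a late transition state.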